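`c1ccc([C:10]#[N+:7][CH-:4][C:5]2=[C:9]([CH3:8])CCC2)cc1`

A: Start with what sits on the reacting atoms. C10 carries a phenyl group and is triply bonded to N7, which bears the positive formal charge. N7 is bonded to C4, the carbon with the negative formal charge. C4 is attached to C5 of a five-membered carbon ring, C5 is double-bonded to C9, and C9 carries the methyl carbon C8.

B: And the step as drawn?

A: It is `c1ccc([C:10]#[N+:7][CH-:4][C:5]2=[C:9]([CH3:8])CCC2)cc1>>c1ccc(/[CH:10]=[N:7]/[CH:4]=[C:5]2/CCC[C:9]2=[CH2:8])cc1`.

B: Which bonds change in that drawing?

A: H8-C8 breaks and H8-C10 forms. C8-C9 rises to a double bond, C5-C4 rises to a double bond, C9-C5 drops to a single bond, and N7-C10 drops from a triple to a double bond.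

B: What class of step is that?

A: The step drawn here, read from left to right, is a [1,6] shift of hydrogen from a methyl group, cis to the dipole on the far carbon of the vinyl group, to the nitrile carbon of a C-vinyl nitrile ylide, giving a 2-azatriene.

B: Where do the geometries come from, how high is the barrier, and what number does each other level give for it?

A: The saddle point and the minima on both sides were optimised at B3LYP-D3(BJ)/def2-SVP, and every other level is a single point on those geometries. Unless the sentence names something else, read every energy as electronic energy at B3LYP-D3(BJ)/def2-SVP in the gas phase and every barrier as measured from the reactant at its lowest located minimum. The calculation finds a barrier that comes to 14.3 kcal/mol above the reactant at its lowest located minimum, in electronic energy at B3LYP-D3(BJ)/def2-SVP in the gas phase.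

B: And B3LYP/def2-SVP?

A: That single point yields a barrier that comes to 16.2 kcal/mol above the reactant at its lowest located minimum, in electronic energy at B3LYP/def2-SVP//B3LYP-D3(BJ)/def2-SVP in the gas phase.

B: Now a different name, PBE0-D3(BJ)/def2-SVP.

A: Here the saddle point stands at a barrier that comes to 12.9 kcal/mol above the reactant at its lowest located minimum, in electronic energy at PBE0-D3(BJ)/def2-SVP//B3LYP-D3(BJ)/def2-SVP in the gas phase.

B: Then ωB97X-D/6-311+G(d,p) and ωB97X-D/def2-TZVP, one basis set after the other?

A: The first of those two brings a barrier that comes to 16.4 kcal/mol above the reactant at its lowest located minimum, in electronic energy at ωB97X-D/6-311+G(d,p)//B3LYP-D3(BJ)/def2-SVP in the gas phase. The second brings a barrier that comes to 16.9 kcal/mol above the reactant at its lowest located minimum, in electronic energy at ωB97X-D/def2-TZVP//B3LYP-D3(BJ)/def2-SVP in the gas phase.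

B: What about the two ends of the step, in the same order of levels?

A: The geometry's own level gives a reaction energy that comes to -22.1 kcal/mol between the reactant and the product, each at its lowest located minimum, in electronic energy at B3LYP-D3(BJ)/def2-SVP in the gas phase. Next comes a reaction energy that comes to -21.7 kcal/mol between the reactant and the product, each at its lowest located minimum, in electronic energy at B3LYP/def2-SVP//B3LYP-D3(BJ)/def2-SVP in the gas phase. After that stands a reaction energy that comes to -21.6 kcal/mol between the reactant and the product, each at its lowest located minimum, in electronic energy at PBE0-D3(BJ)/def2-SVP//B3LYP-D3(BJ)/def2-SVP in the gas phase. The remaining two entries are a reaction energy that comes to -23.7 kcal/mol between the reactant and the product, each at its lowest located minimum, in electronic energy at ωB97X-D/6-311+G(d,p)//B3LYP-D3(BJ)/def2-SVP in the gas phase, and a reaction energy that comes to -23.2 kcal/mol between the reactant and the product, each at its lowest located minimum, in electronic energy at ωB97X-D/def2-TZVP//B3LYP-D3(BJ)/def2-SVP in the gas phase.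

B: How large is each shift of the barrier, counted against the geometry's own level? Begin with the dispersion term.

A: At B3LYP-D3(BJ)/def2-SVP, in electronic energy, the D3(BJ) dispersion term lowers the barrier, counted from the reactant at its lowest located minimum, by 1.9 kcal/mol.

B: And the next name?

A: From B3LYP-D3(BJ)/def2-SVP to PBE0-D3(BJ)/def2-SVP//B3LYP-D3(BJ)/def2-SVP the barrier, counted from the reactant at its lowest located minimum, falls by 1.4 kcal/mol; both barriers are in electronic energy in the gas phase.

B: The first basis set of the last pair?

A: From B3LYP-D3(BJ)/def2-SVP to ωB97X-D/6-311+G(d,p)//B3LYP-D3(BJ)/def2-SVP the barrier, counted from the reactant at its lowest located minimum, rises by 2.1 kcal/mol; both barriers are in electronic energy in the gas phase.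

B: And the second?

A: From B3LYP-D3(BJ)/def2-SVP to ωB97X-D/def2-TZVP//B3LYP-D3(BJ)/def2-SVP the barrier, counted from the reactant at its lowest located minimum, rises by 2.6 kcal/mol; both barriers are in electronic energy in the gas phase.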